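Both reactants, `O=[S@:1]1[CH2:6][C:2](c2cccc(C(F)(F)F)c2)=[CH:4][CH2:8][O:3]1` and `O=[S@@:1]1[CH2:6][CH:2]=[CH:4][CH2:8][O:3]1`, are rings of six atoms that run S1, C6, C2, C4, C8, O3 and back to S1, with a further oxygen on S1 and a double bond between C2 and C4. They differ in one place, the group on C2: a 3-(trifluoromethyl)phenyl group in one member, hydrogen in the other. The trifluoromethyl group stands meta on the phenyl ring. In the reaction, `O=[S@:1]1[CH2:6][C:2](c2cccc(C(F)(F)F)c2)=[CH:4][CH2:8][O:3]1>>O=[S:1]=[O:3].FC(F)(F)c1cccc([C:2](=[CH2:6])[CH:4]=[CH2:8])c1`, C6-S1 and C8-O3 break in the same step. C6-C2 and C4-C8 each rise to a double bond, O3-S1 rises to a double bond, and C2-C4 drops to a single bond. C2 belongs to neither breaking bond, but it is bonded directly to C6 and C4, so the varied group sits on an atom at the centre of the forming diene.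

The forecaster reasoned that an aryl group on C2 could conjugate with the emerging pi system. That conjugation was expected to favour the transition state and the diene over the reactant. The forecaster thought the net gain should be limited, since the aryl group already sat on an alkene carbon in the reactant. The meta trifluoromethyl group was thought to trim this stabilisation by lessening the donation of the aryl ring, and it would not reverse it. The forecaster concluded that the 3-(trifluoromethyl)phenyl member would have the lower barrier and guessed a size for the gap.

The level is ωB97M-V/def2-TZVP//B3LYP-D3(BJ)/def2-SVP in the gas phase and the energies are given in electronic energy, unless something else is named; a barrier is counted from the reactant at its lowest located minimum. The blind forecast that the 3-(trifluoromethyl)phenyl member would have the lower barrier holds: the barrier in electronic energy above the reactant at its lowest located minimum at ωB97M-V/def2-TZVP//B3LYP-D3(BJ)/def2-SVP in the gas phase for the hydrogen member, 26.0 kcal/mol, is higher than that for the 3-(trifluoromethyl)phenyl member, 23.2 kcal/mol. On the size of the difference, the blind forecast of 2.0 kcal/mol for the gap by which the 3-(trifluoromethyl)phenyl member would lie below the other, both barriers taken in electronic energy above the reactant at its lowest located minimum at ωB97M-V/def2-TZVP//B3LYP-D3(BJ)/def2-SVP in the gas phase, came out 0.8 kcal/mol too small, which counts as a hit. Member against member, the barrier in electronic energy above the reactant at its lowest located minimum at ωB97M-V/def2-TZVP//B3LYP-D3(BJ)/def2-SVP in the gas phase of the 3-(trifluoromethyl)phenyl member lies 2.8 kcal/mol below that of the hydrogen member.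

Next come the two transition states, where the reacting atoms form a ring of six atoms, endo in both members. By bond order is meant the Wiberg bond order in the IAO basis, by charge the IAO charge, at B3LYP-D3(BJ)/def2-SVP. The bonds to ask about are C6-S1, whose carbon is bonded to C2, and C8-O3, whose carbon is reached from C2 through C4. The charges on their four atoms belong to the same question. The two members are about the same in the mean share of their change in bond order that the two breaking bonds have made, the charge on C6, the charge on C8, the charge on O3 and the charge on S1, all at the transition state. Along the path, the transition state is central in both members. The remaining question at the transition state is how evenly the bonds change. The synchronicity at the transition state of the 3-(trifluoromethyl)phenyl member, 0.91, is smaller than that at the transition state of the hydrogen member, 0.99.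

Then the end of the step: sulfur dioxide leaves, and the diene `C=CC(=C)c1cccc(C(F)(F)F)c1` or `C=CC=C` remains. For the two sides of the step, the reaction energy in electronic energy between the separate, relaxed molecules of the two sides at ωB97M-V/def2-TZVP//B3LYP-D3(BJ)/def2-SVP in the gas phase for the hydrogen member, 8.8 kcal/mol, and that for the 3-(trifluoromethyl)phenyl member, 9.8 kcal/mol, are about the same. The barriers can also be read at the level of the geometries. There, the barrier in electronic energy above the reactant at its lowest located minimum at B3LYP-D3(BJ)/def2-SVP in the gas phase for the hydrogen member, 21.5 kcal/mol, is higher than that for the 3-(trifluoromethyl)phenyl member, 18.9 kcal/mol.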